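Which bonds have to be made and broken, and between which labelled atoms, in `C=[CH:9][NH:3][CH2:6][NH:8]C(N)N>>C=[CH:9][NH:8]C(N)N.[NH:3]=[CH2:6]`? The bonds that change in this step: a carbon-nitrogen bond forms, two carbon-nitrogen bonds break and a carbon-nitrogen single bond becomes a double bond; the members of its class, steps that start from one molecule, drawn from a public data set and recomputed here, share this pattern. The class takes in which changing bonds share an atom and leaves out all else in a structure; in size the members go up to 10 non-hydrogen atoms.

What does the one starting molecule carry at these atoms? The reactant `C=[CH:9][NH:3][CH2:6][NH:8]C(N)N` is an open chain. C9 is the inner carbon of a vinyl group, with one hydrogen and a double bond to an unlabelled methylene end. C9 is joined to N3, which carries one hydrogen. N3 is joined to C6, a methylene carbon with two hydrogens. C6 is joined to N8, which carries one hydrogen and an unlabelled carbon; that carbon bears two amino groups and one hydrogen.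

Which atoms take part in the ring of the reacting atoms? At the saddle point N3, C6, N8 and C9 form a ring of four atoms.

What comes out of the changes? N3-C9 breaks and C6-N8 breaks, which splits the chain into two molecules. The new bond N8-C9 puts the vinyl group on N8 in `C=[CH:9][NH:8]C(N)N`, where N8 bears C9, the unlabelled carbon and one hydrogen. C6-N3 rises to a double bond in `[CH2:6]=[NH:3]`, which leaves N3 with one hydrogen and C6 with two.

Electronic energies in the gas phase, barriers from the minimum at the reactant end of the path; both levels on geometries from B3LYP-D3(BJ)/def2-SVP. The barrier of this step: 79.7 kcal/mol at B3LYP/def2-SVP; 78.1 kcal/mol at B3LYP-D3(BJ)/def2-SVP; the move, -1.6 kcal/mol. In its class, 162 steps computed alike, the same change comes to -0.7 kcal/mol in the median and to between -1.6 kcal/mol and +0.2 kcal/mol in eight of ten: this step lies at the lower edge of that span. A median move of -0.7 kcal/mol against an allowance of 0.9 kcal/mol: on a next step of this class computed alike the median settles little; the barrier at B3LYP/def2-SVP with the median added came within that allowance of the barrier at B3LYP-D3(BJ)/def2-SVP in eight of ten or more of these steps. Left as it stands, this step's 79.7 kcal/mol at B3LYP/def2-SVP lies 1.6 kcal/mol from its barrier at B3LYP-D3(BJ)/def2-SVP; with the median added the sum reads 79.0 kcal/mol and misses by 0.9 kcal/mol: within the allowance. The 162 steps counted include this step.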